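`C[N+:1](C)([O-:9])[CH2:6][C:4]#[C:5]C1CCCC1>>C[N:1](C)[O:9][C:5](C1CCCC1)=[C:4]=[CH2:6]`

`C[N+:1](C)([O-:9])[CH2:6][C:4]#[C:5]c1ccccc1>>C[N:1](C)[O:9][C:5](c1ccccc1)=[C:4]=[CH2:6]`

One class holds both reactions shown: taken from left to right as drawn, either one is a [2,3] shift of propargylamine N-oxides to O-allenyl hydroxylamines.

The single change between the two structures is the group on C5: a cyclopentyl ring in the cyclopentyl member, a phenyl ring in the phenyl member. On the left-hand side of each reaction stands an amine oxide. Its N1 bears two methyl groups and a formal positive charge, its O9 a formal negative charge, and the methylene carbon C6 links N1 to the alkyne carbons C4 and C5. On the right-hand side stands an allene running along C6, C4 and C5, with C6 as its methylene end, and N1 and O9 carry no formal charge. The same bonds change in both reactions. The right-hand side has a new bond, C5-O9, and C6-N1 is lost. C4-C6, drawn single on the left-hand side, rises to a double bond; C5-C4, drawn triple on the left-hand side, is drawn double on the right-hand side. The changed group stands directly on C5, an atom whose bonds change. On the left-hand side that atom is an alkyne carbon, and on the right-hand side it is the substituted end of the allene.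

The reaction energies compared are electronic ones, for the gas phase; reactants and products keep the structures optimised at B3LYP-D3(BJ)/def2-SVP, at whichever level their energy is computed; for both members the reaction energy is taken between the reactant and the product, each at its lowest located minimum, right-hand side less left-hand side; reaction energies are ranked with their signs, the more negative being the lower, and not ranked at 1.0 kcal/mol or less apart.

At B3LYP/def2-SVP the cyclopentyl member shows a reaction energy of -20.7 kcal/mol, the phenyl member one of -19.4 kcal/mol, so that the cyclopentyl member lies 1.3 kcal/mol lower.

The reaction energies at B3LYP-D3(BJ)/def2-SVP are -19.8 kcal/mol (the cyclopentyl member) and -18.9 kcal/mol (the phenyl member); neither is named as the lower, since 0.9 kcal/mol is too close to call.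

Run the phenyl member's reaction forwards and the cyclopentyl member's backwards, on paper: the energy of that exchange is the phenyl member's reaction energy less the cyclopentyl member's.

From B3LYP/def2-SVP to B3LYP-D3(BJ)/def2-SVP, +0.9 kcal/mol is the shift of the cyclopentyl member's reaction energy and +0.5 kcal/mol that of the phenyl member's; the difference between the two changes by 0.4 kcal/mol, from +1.3 kcal/mol to +0.9 kcal/mol.

Within the class (46 counted pairs from 36 reactions), a pair's difference changes by a median of 0.3 kcal/mol, against 2.6 kcal/mol for a reaction energy alone, both as sizes; in eight pairs out of ten the change is 0.5 kcal/mol or less; of 27 pairs with a lower member at B3LYP/def2-SVP, that member is still the lower at B3LYP-D3(BJ)/def2-SVP in 25, the other one in none, and the call is too close in 2; the pairs counted for the class include this pair.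

If a pair is a new one of this class, the difference at B3LYP/def2-SVP is kept as the estimate at B3LYP-D3(BJ)/def2-SVP, with 0.5 kcal/mol either way covering eight cases out of ten; in 25 of the 27 ranked pairs the lower member stays the same; single reaction energies are shifted at least twice as much, 2.6 kcal/mol against 0.3 kcal/mol in the median; agreement between the two settings is counted; the accuracy of either level is a separate matter.

Carried over unchanged, this pair's difference would be off by 0.4 kcal/mol, within the 0.5 kcal/mol allowed; at B3LYP/def2-SVP the lower reaction energy belongs to the cyclopentyl member; at B3LYP-D3(BJ)/def2-SVP the call is too close.

How often such an estimate holds was counted on some computed cases of the class; for further cases it may hold less often.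

With the geometries unchanged, a better level, ωB97M-V/def2-TZVP, gives reaction energies of -13.4 kcal/mol for the cyclopentyl member and -12.8 kcal/mol for the phenyl member.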